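Exam question: for the step `N#C[C:6]#[N+:3][O-:9].O=C[C:8](Cl)=[CH2:1]>>N#C[C:6]1=[N:3][O:9][C@:8](Cl)(C=O)[CH2:1]1`, which bonds change, and what barrier does the calculation give for its saddle point?

Two bonds have to be made, C6-C1 and O9-C8, and no bond breaks outright. C6-N3 drops to a double bond and C1-C8 drops to a single bond. N3-O9 is drawn single on both sides.

To see how these changes connect, read each partner along its reacting atoms. The nitrile oxide `N#C[C:6]#[N+:3][O-:9]` is a chain: a cyano group stands on C6, C6 is triply bonded to N3, and N3 is singly bonded to O9. As drawn, N3 bears a formal positive charge and O9 a formal negative charge. The three atoms C6, N3 and O9 are the part of this molecule that enters the ring, and C6 and O9 are its two ends. The other partner, `[CH2:1]=[C:8](Cl)C=O`, has a double bond between C1 and C8. C1 is a methylene end with two hydrogens, and C8 bears the chlorine and the formyl group. C1 and C8 are the two atoms of this molecule that enter the ring.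

Join C6 to C1 and O9 to C8, and the product `N#C[C:6]1=[N:3][O:9][C@:8](Cl)(C=O)[CH2:1]1` results. Its ring has five atoms, in the sequence C6, N3, O9, C8, C1. C6 holds the cyano group and a double bond to N3. C8 now carries four different substituents, namely O9, C1, the chlorine and the formyl group, and it is drawn as a stereocentre. C1 is a methylene group between C8 and C6. The formal charges of the nitrile oxide appear nowhere in the product as drawn. The cyano group and the formyl group are drawn unchanged, and the chlorine stays on C8.

The calculation treats all of this as one step, with one saddle point between the complex of the partners and the product. At that saddle point the reacting atoms form a ring of five atoms, and the carbonyl of the formyl group is s-cis to the reacting C1-C8 double bond.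

No structure was relaxed in a solvent: each number there rests on single points at the gas-phase geometries and is set against the gas phase; energies are electronic, at B3LYP-D3(BJ)/def2-SVP, the barrier counted from the complex of the two partners; 0.5 kcal/mol or less counts as about the same.

The calculation gives this step a barrier of 12.4 kcal/mol in the gas phase.

With the conductor-like model, acetonitrile lowers the barrier by 0.2 kcal/mol; toluene lowers it by 0.1 kcal/mol: both count as about the same as in the gas phase.

With SMD, acetonitrile lowers the barrier by 0.3 kcal/mol; toluene raises it by 0.2 kcal/mol: both count as about the same as in the gas phase.

For each solvent the two continuum models, the conductor-like one and SMD, give barriers within 0.5 kcal/mol of each other.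

Charges are IAO charges.

The labelled atoms are C6, N3 and O9 of the nitrile oxide and C1 and C8 of the other partner; at them C6-C1 and O9-C8 form, C6-N3 drops to a double bond, C1-C8 drops to a single bond, and N3-O9 is drawn single on both sides.

At the transition state the labelled atoms bear 0.15 e less charge, signs aside, than at the reactant end of the path.

In every 100 steps computed alike whose labelled atoms bear over 0.10 e less charge, signs aside, at the transition state, acetonitrile in the conductor-like model lowers the barrier in 31, raises it in 33 and leaves it about the same in 36: this step belongs to the 36 with about the same barrier; in SMD acetonitrile leaves this step's barrier about the same.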